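`O=C1CC[N+:4](=[CH2:6])[N-:1]1.CC(C)O[CH:9]=[CH2:3]`

What do I have in front of me? I start with the dipole side. A five-membered ring holds N1 and N4 side by side. N1 carries the negative charge and is bonded to the carbonyl carbon. N4 carries the positive charge and holds a methylene end, C6, by a double bond. The remaining two ring atoms are methylene groups. Now the alkene. C9 bears the isopropoxy group through its oxygen. C3 is the bare methylene end.

I write the reaction down: `O=C1CC[N+:4](=[CH2:6])[N-:1]1.CC(C)O[CH:9]=[CH2:3]>>CC(C)O[C@H:9]1[N:1]2C(=O)CC[N:4]2[CH2:6][CH2:3]1`.

The step drawn here, read from left to right, is a 1,3-dipolar cycloaddition of an azomethine imine to an alkene.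

I read off the changes. C6-C3 forms. N1-C9 forms. C6-N4 drops to a single bond, and C3-C9 drops to a single bond. Both formal charges are gone in the product. The isopropoxy group stays on C9, and the carbonyl group stays next to N1.

The saddle point I look at has the endo shape. It and the minima on both sides were optimised at B3LYP-D3(BJ)/def2-SVP. Every other level is a single point on those structures. I have three questions. What does going to each other level do to the barrier? How high is the barrier at each level? And how high is it when I count from the complex of the partners?

I fix my convention now. The level is B3LYP-D3(BJ)/def2-SVP in the gas phase, the energies are given in electronic energy and a barrier is counted from the separated molecules, unless something else is named.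

I take the shifts one level at a time. With B3LYP-D3(BJ)/def2-SVP as the reference, B3LYP/6-31G(d)//B3LYP-D3(BJ)/def2-SVP gives a barrier, counted from the separated molecules, that is 8.3 kcal/mol higher, in electronic energy in the gas phase. I move on to the remaining level. With B3LYP-D3(BJ)/def2-SVP as the reference, M06-2X/def2-TZVP//B3LYP-D3(BJ)/def2-SVP gives a barrier, counted from the separated molecules, that is 7.5 kcal/mol higher, in electronic energy in the gas phase.

Now the barriers themselves, in the same order. Level after level on the same structures (the saddle point and the minima on both sides, from B3LYP-D3(BJ)/def2-SVP), the barrier in electronic energy above the separated molecules in the gas phase reads 1.1 kcal/mol at B3LYP-D3(BJ)/def2-SVP, 9.4 kcal/mol at B3LYP/6-31G(d) and 8.6 kcal/mol at M06-2X/def2-TZVP.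

Next I turn to the whole step, from the two starting molecules to the product. The calculation puts it at a -44.4 kcal/mol reaction energy at B3LYP-D3(BJ)/def2-SVP in the gas phase, in electronic energy, between the separate, relaxed molecules of the two sides. The next entry is a -36.5 kcal/mol reaction energy at B3LYP/6-31G(d)//B3LYP-D3(BJ)/def2-SVP in the gas phase, in electronic energy, between the separate, relaxed molecules of the two sides. The third entry is a -43.0 kcal/mol reaction energy at M06-2X/def2-TZVP//B3LYP-D3(BJ)/def2-SVP in the gas phase, in electronic energy, between the separate, relaxed molecules of the two sides.

One question is left, the starting point of the count. Here I get a barrier of 12.7 kcal/mol at B3LYP-D3(BJ)/def2-SVP in the gas phase, in electronic energy, above the complex of the two partners. Counted from the complex of the two partners the barrier in electronic energy at B3LYP-D3(BJ)/def2-SVP in the gas phase is 11.6 kcal/mol higher than counted from the separated molecules. One caution: in a basis of this size each partner borrows the other's basis functions once the two are close, which lowers the complex and the transition state by a few kcal/mol against the separated molecules (basis-set superposition).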